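Start with what sits at the reacting atoms in `Clc1ccc([C:4]([CH:10]=[C:1]=[O:6])=[O:9])cc1.C[C:5]#[CH:3]>>C[c:5]1[o:9][c:4](-c2ccc(Cl)cc2)[cH:10][c:1](=[O:6])[cH:3]1`. The step drawn here, read from left to right, is a [4+2] cycloaddition of an alpha-oxoketene with an alkyne to a 4H-pyran-4-one. The ketene partner is a short chain: C1 is the ketene carbon, double-bonded to O6 and to C10, and C10 carries one hydrogen and links to C4. C4 is a ketone carbon with O9 on it, and its other substituent is a benzene ring with chlorine para to C4. The alkyne is propyne: C5 is the internal carbon and bears the methyl group, and C3 is the terminal carbon and bears one hydrogen. Two bonds form: O9-C5 joins the ketone oxygen to the methyl-bearing alkyne carbon, and C1-C3 joins the ketene carbon to the terminal alkyne carbon. Within the ketene partner, O9-C4 drops to a single bond, C10-C1 drops to a single bond, and C4-C10 rises to a double bond. In the alkyne, C5-C3 goes from a triple bond to a double bond. The product ring has six members, one of them oxygen. The ring oxygen O9 has C5 with the methyl group on one flank and C4 with the chlorophenyl group on the other, while C1 bears O6 as the ring ketone, flanked by C10 and C3, each with its one hydrogen. The geometries are those optimised in the gas phase, and a solvent model enters by single-point energies on them; barriers are heights above the separated molecules; barriers are told in electronic energy, at B3LYP-D3(BJ)/def2-SVP. The barrier of this step is 12.0 kcal/mol in the gas phase, 14.5 kcal/mol in a conductor-like polarizable continuum model of acetonitrile: the change of medium shifts the barrier by +2.5 kcal/mol. Across the 277 steps counted in this class, the same change of medium shifts the barrier by +2.6 kcal/mol in the median, and by +1.4 kcal/mol to +3.3 kcal/mol in eight of ten; this step, itself counted, lies within that span. Where a further step of this class comes in, the estimate of the barrier in the conductor-like model of acetonitrile is the value in the gas phase plus 2.6 kcal/mol; that estimate has a margin of 1.2 kcal/mol, the farthest that the span runs from its median; what the margin covers is the shift's spread among the counted steps, not a model's error. Carried out on this step, the rule gives 12.0 kcal/mol plus 2.6 kcal/mol, that is 14.6 kcal/mol, and the calculation in the conductor-like model of acetonitrile has 14.5 kcal/mol; the gap, 0.1 kcal/mol, lies inside the margin; had nothing been added, 2.5 kcal/mol would lie between the two. On the same geometries the more reliable ωB97M-V/def2-TZVP gives this step a gas-phase barrier of 19.7 kcal/mol.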